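What exactly is "the barrier" of the step `CC(=O)C[S:4]C.CC[S@+:1](C)[CH3:5]>>CC(=O)C[S@+:4](C)[CH3:5].CC[S:1]C`, and how many numbers can it have?

Start with what sits on the reacting atoms, ahead of any number. S1 carries the positive charge as drawn and three carbon groups: an ethyl group, a methyl group and the methyl group C5. S4 is neutral and carries two groups: a methyl group and a methylene that is joined to a ketone carbonyl. C5 is the carbon that changes partner: S4-C5 forms and C5-S1 breaks, so the positive charge stands on S4 in the product and S1 is neutral there.

As drawn, from left to right, this step is a bimolecular transfer of an alkyl group from an onium salt to a sulfide.

What could one say from these structures alone? A blind forecast was made from them, and its reasoning is worth following. The forecaster reasoned that the two alkyl groups left on S1 would stabilize a positive charge. The forecaster reasoned that the carbonyl group one carbon away from S4 would make S4 a weaker nucleophile. It expected the product cation to be less well stabilized than the starting cation. The forecaster argued that the methylene spacer and the polar solvent would soften that effect. The forecaster concluded that the reaction would run uphill as drawn. For the barrier, the forecaster thought that methyl exchange between a sulfide and a sulfonium would be slow in itself. The forecaster reasoned that a charge spread over both sulfur atoms would lose some solvation. It reasoned that the weaker nucleophile and the uphill direction would push the barrier above that of a degenerate exchange.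

Now to your question. From here on, energies are given in electronic energy at ωB97M-V/def2-TZVP//B3LYP-D3(BJ)/ma-def2-SVP (with p functions on hydrogen) in a conductor-like polarizable continuum model of acetonitrile, unless something else is named, and a barrier is counted from the separated molecules; the geometries were optimised in that medium too. For this saddle point the calculation gives a barrier of 27.2 kcal/mol in electronic energy above the separated molecules at ωB97M-V/def2-TZVP//B3LYP-D3(BJ)/ma-def2-SVP (with p functions on hydrogen) in a conductor-like polarizable continuum model of acetonitrile. The blind forecast of 24.0 kcal/mol for the barrier in electronic energy above the separated molecules at ωB97M-V/def2-TZVP//B3LYP-D3(BJ)/ma-def2-SVP (with p functions on hydrogen) in a conductor-like polarizable continuum model of acetonitrile lies 3.2 kcal/mol under the calculated value.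

That is one number for the saddle point, and others stand beside it. Let us keep the zero where it is and walk through the kinds of energy in turn, starting from the bare electronic energy you have just seen. The first step away from it brings a barrier of 26.5 kcal/mol in electronic energy with zero-point energy above the separated molecules at ωB97M-V/def2-TZVP//B3LYP-D3(BJ)/ma-def2-SVP (with p functions on hydrogen) in a conductor-like polarizable continuum model of acetonitrile. Next comes a barrier of 27.1 kcal/mol in enthalpy above the separated molecules at ωB97M-V/def2-TZVP//B3LYP-D3(BJ)/ma-def2-SVP (with p functions on hydrogen) in a conductor-like polarizable continuum model of acetonitrile.

The free energy of activation is the difference in Gibbs free energy between the saddle point and the chosen starting state, at a stated temperature and standard state. Here the calculation arrives at a barrier of 36.3 kcal/mol in free energy (harmonic, 1 atm) above the separated molecules at ωB97M-V/def2-TZVP//B3LYP-D3(BJ)/ma-def2-SVP (with p functions on hydrogen) in a conductor-like polarizable continuum model of acetonitrile. A different treatment of the low modes leads to a barrier of 38.4 kcal/mol in free energy (low modes after Grimme, 1 atm) above the separated molecules at ωB97M-V/def2-TZVP//B3LYP-D3(BJ)/ma-def2-SVP (with p functions on hydrogen) in a conductor-like polarizable continuum model of acetonitrile. Changing the standard state leads to a barrier of 34.4 kcal/mol in free energy (harmonic, 1 M) above the separated molecules at ωB97M-V/def2-TZVP//B3LYP-D3(BJ)/ma-def2-SVP (with p functions on hydrogen) in a conductor-like polarizable continuum model of acetonitrile. Both changes at once bring a barrier of 36.5 kcal/mol in free energy (low modes after Grimme, 1 M) above the separated molecules at ωB97M-V/def2-TZVP//B3LYP-D3(BJ)/ma-def2-SVP (with p functions on hydrogen) in a conductor-like polarizable continuum model of acetonitrile.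

So far the zero has stayed at the separated molecules. There is a second place to start the count: the complex that the two partners form at the reactant end of the path. From that zero we have a barrier of 31.2 kcal/mol in electronic energy above the complex of the two partners at ωB97M-V/def2-TZVP//B3LYP-D3(BJ)/ma-def2-SVP (with p functions on hydrogen) in a conductor-like polarizable continuum model of acetonitrile. Counted from the complex of the two partners the barrier in electronic energy at B3LYP-D3(BJ)/ma-def2-SVP (with p functions on hydrogen) in a conductor-like polarizable continuum model of acetonitrile is 4.8 kcal/mol higher than counted from the separated molecules. Keep basis-set superposition in mind: with a double-zeta basis, partners that sit close use each other's basis functions, so the complex and the saddle point both come out a few kcal/mol too low relative to the separated molecules. The same zero in free energy carries a barrier of 29.6 kcal/mol in free energy (harmonic, 1 M) above the complex of the two partners at ωB97M-V/def2-TZVP//B3LYP-D3(BJ)/ma-def2-SVP (with p functions on hydrogen) in a conductor-like polarizable continuum model of acetonitrile.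

Last, look at where the step leads. The path ends with a reaction energy of 5.9 kcal/mol in electronic energy between the minima at the two ends of the path at ωB97M-V/def2-TZVP//B3LYP-D3(BJ)/ma-def2-SVP (with p functions on hydrogen) in a conductor-like polarizable continuum model of acetonitrile. The same two minima also carry a reaction energy of 5.0 kcal/mol in electronic energy between the minima at the two ends of the path at B3LYP-D3(BJ)/ma-def2-SVP (with p functions on hydrogen) in a conductor-like polarizable continuum model of acetonitrile. The molecules apart show a reaction energy of 3.4 kcal/mol in electronic energy between the separate, relaxed molecules of the two sides at ωB97M-V/def2-TZVP//B3LYP-D3(BJ)/ma-def2-SVP (with p functions on hydrogen) in a conductor-like polarizable continuum model of acetonitrile. The blind forecast of 4.0 kcal/mol for the reaction energy in electronic energy between the separate, relaxed molecules of the two sides at ωB97M-V/def2-TZVP//B3LYP-D3(BJ)/ma-def2-SVP (with p functions on hydrogen) in a conductor-like polarizable continuum model of acetonitrile lies 0.6 kcal/mol over the calculated value and counts as a hit.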